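`N#CC/[CH:4]=[CH:9]/[CH2:8][B:2](Cl)Cl>>N#CC[C@H:4]([CH:9]=[CH2:8])[B:2](Cl)Cl`

`N#Cc1ccc(/[CH:4]=[CH:9]/[CH2:8][B:2](Cl)Cl)cc1>>N#Cc1ccc([C@H:4]([CH:9]=[CH2:8])[B:2](Cl)Cl)cc1`

As drawn, from left to right, either reaction is a 1,3-borotropic shift of an allylboron compound.

The single change between the two structures: the group on C4. The cyanomethyl member has a cyanomethyl group there, the 4-cyanophenyl member a 4-cyanophenyl group. Note for later: C4 is a reacting atom, so the varied group sits directly on an atom that gains a bond. In the cyanomethyl member, one methylene carbon links C4 to the cyano group. In the 4-cyanophenyl member, a ring carbon is bonded to C4. That benzene ring carries its cyano group para to this attachment. The rest of each reactant is the same: boron B2 carries two chlorines and is bonded to the methylene carbon C8, C8 is bonded to C9, and C9 is double-bonded to C4. For both members, B2-C4 forms and B2-C8 breaks. C9-C4 drops to a single bond, and C8-C9 rises to a double bond. Boron ends up on the opposite end of the three-carbon allyl unit. Each product has a terminal alkene between C9 and C8. Its C4 is a stereocentre bearing hydrogen, the dichloroboryl group, the vinyl group and the varied group. Neither varied group has a bond that forms or breaks.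

Which barrier is the lower is said only for gaps over 1.0 kcal/mol; each structure is optimised at B3LYP-D3(BJ)/def2-SVP, and the harmonic frequencies are computed on it at the same level; both members' barriers are counted from the reactant at its lowest located minimum; the barriers are given at B3LYP-D3(BJ)/def2-SVP, in the gas phase, all of them; for the free energies every molecule counts as an ideal gas at 1 atm and 298.15 K.

The barriers in electronic energy are 24.7 kcal/mol for the cyanomethyl member and 26.3 kcal/mol for the 4-cyanophenyl member; the cyanomethyl member's is the lower by 1.6 kcal/mol.

For the cyanomethyl member the barrier in free energy is 26.9 kcal/mol, for the 4-cyanophenyl member it is 28.5 kcal/mol: the two lie 1.6 kcal/mol apart, and the cyanomethyl member has the lower barrier.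

Between electronic energy and free energy the two barriers move by +2.2 kcal/mol (the cyanomethyl member) and +2.2 kcal/mol (the 4-cyanophenyl member); the gap, the 4-cyanophenyl member's barrier less the cyanomethyl member's, stays at +1.6 kcal/mol: unchanged to the tenth.

Across 130 counted pairs of 95 reactions in this class, a barrier's move has a median size of 2.2 kcal/mol, a gap's move one of 0.5 kcal/mol, and eight of ten gaps move by no more than 0.9 kcal/mol; 88 of the pairs have a gap that is called in electronic energy: in free energy the order is kept in 82 of these, turned round in none and too close to call in 6; this pair is one of those counted.

When a further pair of the class is taken up, the gap in free energy is estimated as the gap in electronic energy, plus or minus 0.9 kcal/mol in eight cases of ten; against a gap's 0.5 kcal/mol, a barrier's own median move is 2.2 kcal/mol: twice as much or more; none of these numbers says how accurate the harmonic treatment is.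

For this pair the gap's move is 0.0 kcal/mol: within the 0.9 kcal/mol that covers eight cases of ten; the pair's order holds: the cyanomethyl member has the lower barrier in electronic energy and in free energy.

How often such an estimate holds was counted on some computed cases of the class; for further cases it may hold less often.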